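`CC[CH:5]=[N+:4]=[N-:1].C1[CH:9]=[CH:8]1`

Which bonds change in this step, between which atoms, and how high is its barrier?

An ethyl group and one hydrogen sit on C5, which stands next to N4, and one hydrogen each sits on C8 and C9, in the reaction `CC[CH:5]=[N+:4]=[N-:1].C1[CH:9]=[CH:8]1>>CC[C@@H:5]1[N:4]=[N:1][C@@H:8]2C[C@H:9]12`. The step drawn here, read from left to right, is a 1,3-dipolar cycloaddition of a diazo compound to an alkene.

The molecule on the left is diazopropane. Its reacting atoms make a chain of three, C5, N4 and N1, drawn with a double bond from C5 to N4 and another from N4 to N1. N4 carries a formal positive charge and the terminal atom N1 a formal negative charge. The molecule on the right is cyclopropene, a three-membered ring of C8, C9 and an unlabelled methylene carbon, with the double bond between C8 and C9. The methylene carbon stays bonded to both of these atoms on both sides of the arrow.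

Two bonds form: C5-C9 joins the carbon of the diazo compound to one ring carbon, and N1-C8 joins the terminal nitrogen to the other. In the same step, C5-N4 drops to a single bond and C9-C8 drops to a single bond. N4 and N1 are drawn doubly bonded on both sides of the arrow. At the saddle point the reacting atoms form a ring of five atoms.

The product holds a new five-membered ring of C5, N4, N1, C8 and C9, which shares C8 and C9 with the three-membered ring. It carries no formal charges. C5 now bears the ethyl group, one hydrogen, N4 and C9, while C8 and C9 each keep one hydrogen.

Barriers from the separated molecules, in electronic energy, in the gas phase, on geometries optimised at B3LYP-D3(BJ)/def2-SVP. The barrier of this step: 4.4 kcal/mol at B3LYP-D3(BJ)/def2-SVP; 7.6 kcal/mol at ωB97M-V/def2-TZVP; the move, +3.2 kcal/mol. The class's own record, 633 steps computed alike: a median move of +4.0 kcal/mol, eight of ten from +3.2 kcal/mol to +5.8 kcal/mol: this step lies at the lower edge of that span. A next step of this class computed alike: its barrier at B3LYP-D3(BJ)/def2-SVP plus the class's median, give or take 1.8 kcal/mol, is what to expect at ωB97M-V/def2-TZVP: it held in eight of ten or more of these steps. For this step too the sum came within the allowance: 8.4 kcal/mol, 0.8 kcal/mol from its barrier at ωB97M-V/def2-TZVP.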